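`C1CC1/[CH:3]=[CH:5]/[CH:2]=[CH2:6].CO/[CH:4]=[CH:1]/C#N`

Six atoms make up the ring in which the bonds change at the saddle point, C3, C5, C2, C6, C4 and C1, and the drawn step places each of them: `C1CC1/[CH:3]=[CH:5]/[CH:2]=[CH2:6].CO/[CH:4]=[CH:1]/C#N>>CO[C@H:4]1[CH2:6][CH:2]=[CH:5][C@H:3](C2CC2)[C@@H:1]1C#N`. The step drawn here, read from left to right, is a Diels-Alder reaction.

C3 carries the cyclopropyl ring, C4 the methoxy group and C1 the cyano group. Reading the drawing from left to right, C6-C4 forms and C3-C1 forms, and these two new bonds close the six-membered ring of the product. C5-C3 and C6-C2 drop to single bonds, C4-C1 drops to a single bond, and C2-C5 rises to a double bond. The saddle point carries the label endo, taken for the cyano group.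

The saddle point and the minima on both sides were optimised at B3LYP-D3(BJ)/def2-SVP, and every other level here is a single point on those geometries. A barrier quoted in a paper is a barrier at some level. What becomes of this one when the level changes? How far apart do the numbers lie? And what of the energy of the whole step?

The setting, unless another is named: electronic energy, B3LYP-D3(BJ)/def2-SVP, the gas phase, with a barrier measured from the separated molecules. Start with the dispersion term: at B3LYP-D3(BJ)/def2-SVP, in electronic energy, the D3(BJ) dispersion term lowers the barrier, counted from the separated molecules, by 11.2 kcal/mol. Next comes a change of basis set: from B3LYP-D3(BJ)/def2-SVP to B3LYP-D3(BJ)/6-31G(d)//B3LYP-D3(BJ)/def2-SVP the barrier, counted from the separated molecules, moves by 0.6 kcal/mol: the two values count as about the same; both barriers are in electronic energy in the gas phase. Then functional and basis set change at once: from B3LYP-D3(BJ)/def2-SVP to M06-2X/6-311+G(d,p)//B3LYP-D3(BJ)/def2-SVP the barrier, counted from the separated molecules, rises by 2.8 kcal/mol; both barriers are in electronic energy in the gas phase. That functional now takes another basis set: from B3LYP-D3(BJ)/def2-SVP to M06-2X/def2-TZVP//B3LYP-D3(BJ)/def2-SVP the barrier, counted from the separated molecules, rises by 5.1 kcal/mol; both barriers are in electronic energy in the gas phase. The final change brings in one more functional: from B3LYP-D3(BJ)/def2-SVP to ωB97M-V/def2-TZVP//B3LYP-D3(BJ)/def2-SVP the barrier, counted from the separated molecules, rises by 5.4 kcal/mol; both barriers are in electronic energy in the gas phase.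

Now the barriers themselves, in that order of levels, with the geometry's own level in front. In the calculation, on the geometries optimised at B3LYP-D3(BJ)/def2-SVP, the saddle point's and those of the minima on both sides, the barrier in electronic energy above the separated molecules in the gas phase comes to 18.3 kcal/mol at B3LYP-D3(BJ)/def2-SVP, 29.5 kcal/mol at B3LYP/def2-SVP, 17.7 kcal/mol at B3LYP-D3(BJ)/6-31G(d), 21.1 kcal/mol at M06-2X/6-311+G(d,p), 23.4 kcal/mol at M06-2X/def2-TZVP and 23.7 kcal/mol at ωB97M-V/def2-TZVP.

That leaves the whole step, from the two reactants to the ring product, in the same order of levels. The list opens with a reaction energy of -35.6 kcal/mol in electronic energy between the separate, relaxed molecules of the two sides at B3LYP-D3(BJ)/def2-SVP in the gas phase, and beside it stands a reaction energy of -24.9 kcal/mol in electronic energy between the separate, relaxed molecules of the two sides at B3LYP/def2-SVP//B3LYP-D3(BJ)/def2-SVP in the gas phase. Next come a reaction energy of -35.8 kcal/mol in electronic energy between the separate, relaxed molecules of the two sides at B3LYP-D3(BJ)/6-31G(d)//B3LYP-D3(BJ)/def2-SVP in the gas phase and a reaction energy of -39.5 kcal/mol in electronic energy between the separate, relaxed molecules of the two sides at M06-2X/6-311+G(d,p)//B3LYP-D3(BJ)/def2-SVP in the gas phase. The list closes with a reaction energy of -36.4 kcal/mol in electronic energy between the separate, relaxed molecules of the two sides at M06-2X/def2-TZVP//B3LYP-D3(BJ)/def2-SVP in the gas phase and a reaction energy of -39.7 kcal/mol in electronic energy between the separate, relaxed molecules of the two sides at ωB97M-V/def2-TZVP//B3LYP-D3(BJ)/def2-SVP in the gas phase.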